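`O=[N+]([O-])c1ccc([C@H:1]2[CH:3]=[CH:7][S:2]2)cc1>>O=[N+]([O-])c1ccc(/[CH:1]=[CH:3]/[CH:7]=[S:2])cc1`

`Fc1ccc([C@H:1]2[CH:3]=[CH:7][S:2]2)cc1>>Fc1ccc(/[CH:1]=[CH:3]/[CH:7]=[S:2])cc1`

As drawn, from left to right, either reaction is a four-electron ring opening of a 2H-thiete.

Both the 4-nitrophenyl member and the 4-fluorophenyl member start from the same four-membered ring, built from one sulfur and three carbon atoms. Going round the ring, C1 is bonded to S2 and to C3, C3 is double-bonded to C7, and C7 is bonded to S2. C1 is the saturated ring carbon: it carries one hydrogen and a benzene ring, and it is drawn as a stereocentre. In each reaction the S2-C1 bond breaks, and no new bond forms between atoms that were apart. The remaining bonds of the ring are redrawn: C3-C1 rises to a double bond, C7-C3 drops to a single bond, and S2-C7 rises to a double bond. The products are open chains that run from the benzene ring through C1, C3 and C7 to S2, the sulfur of a thioaldehyde. The one group changed is the substituent on the benzene ring: a nitro group in the 4-nitrophenyl member, a fluorine atom in the 4-fluorophenyl member. The benzene ring is attached directly to C1, an atom that loses a bond. The varied group stands further off, at the ring position opposite that attachment.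

No structure is optimised anew for the other kind of energy: geometries and harmonic frequencies are those of B3LYP-D3(BJ)/def2-SVP; either member's barrier starts from the reactant at its lowest located minimum; all barriers here come from one level, B3LYP-D3(BJ)/def2-SVP, in the gas phase; gaps of 1.0 kcal/mol or less are left uncalled; to get the zero-point-corrected energy, the harmonic vibrations' zero-point energy is added to the electronic energy.

In electronic energy one finds a barrier of 16.3 kcal/mol for the 4-nitrophenyl member and of 14.0 kcal/mol for the 4-fluorophenyl member; the 4-fluorophenyl member's is the lower by 2.3 kcal/mol.

In the zero-point-corrected energy, the 4-nitrophenyl member has a barrier of 15.4 kcal/mol and the 4-fluorophenyl member one of 13.2 kcal/mol: the two lie 2.2 kcal/mol apart, and the 4-fluorophenyl member has the lower barrier.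

With the change of the kind of energy the 4-nitrophenyl member's barrier moves by -0.9 kcal/mol and the 4-fluorophenyl member's by -0.8 kcal/mol; with its sign, as the 4-fluorophenyl member's barrier less the 4-nitrophenyl member's, the gap reads -2.3 kcal/mol and then -2.2 kcal/mol: a move of 0.1 kcal/mol.

Over 114 counted pairs, made of 91 reactions of this class, the same change of the kind of energy moves a barrier by 1.1 kcal/mol in the median and a pair's gap by 0.1 kcal/mol, sizes without sign; eight of ten gaps move by 0.4 kcal/mol or less; among the 72 pairs with a called gap in electronic energy the order is the same in the zero-point-corrected energy for 71, the other way round for none and too close to call for 1; this pair is one of those counted.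

Where a further pair of the class comes in, the gap in electronic energy carries over to the zero-point-corrected energy as it is, within 0.4 kcal/mol in eight cases of ten; against a gap's 0.1 kcal/mol, a barrier's own median move is 1.1 kcal/mol: twice as much or more; none of these numbers says how accurate the harmonic treatment is.

With 0.1 kcal/mol, the move of this pair's gap lies within the allowance of 0.4 kcal/mol; the pair's order holds: the 4-fluorophenyl member has the lower barrier in electronic energy and in the zero-point-corrected energy.

How often such an estimate holds was counted on some computed cases of the class; for further cases it may hold less often.

Outside that comparison, on the same geometries, the more reliable ωB97M-V/def2-TZVP gives electronic barriers of 24.0 kcal/mol for the 4-nitrophenyl member and 21.6 kcal/mol for the 4-fluorophenyl member.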